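`CCC[CH2:1][OH:3].C[C:8](C(F)F)=[O:7]>>CCC[CH:1]=[O:3].C[C@@H:8](C(F)F)[OH:7]`

`CCC[CH2:1][OH:3].C[C:8](c1ccoc1)=[O:7]>>CCC[CH:1]=[O:3].C[C@H:8](c1ccoc1)[OH:7]`

Each of the two reactions drawn here, read from left to right, is an uncatalysed transfer of two hydrogens from an alcohol to a carbonyl group.

Same in the difluoromethyl member and the 3-furyl member: the alcohol is butanol, a straight four-carbon chain. C1 is its end carbon; it carries the hydroxyl oxygen O3 and the hydrogen H1, and O3 carries H3. The other reactant in each member is a methyl ketone, with C8 as the carbonyl carbon and O7 as the carbonyl oxygen.

Bonds, for both members: H1-C8 forms, H3-O7 forms, H1-C1 breaks, O3-H3 breaks. C1-O3 rises to a double bond, and C8-O7 drops to a single bond.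

The one change is the group on C8, directly on an atom that gains a bond. In the difluoromethyl member it is a carbon bearing two fluorines and one hydrogen. In the 3-furyl member it is a furan ring, bonded to C8 through a ring carbon with one carbon between it and the ring oxygen. That ring has five atoms, one of them oxygen.

Products: butanal in both members, plus a secondary alcohol in which C8 holds the methyl group, the varied group, the former H1 and O7, with the former H3 on O7.

Both media use one set of geometries, optimised in the gas phase; no lower barrier is named where the two lie within 1.0 kcal/mol; the numbers compared are electronic energies at B3LYP-D3(BJ)/def2-SVP; a barrier means, for both members, the height above the separated molecules.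

In the gas phase the barrier is 17.8 kcal/mol for the difluoromethyl member and 23.3 kcal/mol for the 3-furyl member: the two lie 5.5 kcal/mol apart, and the difluoromethyl member has the lower barrier.

The difluoromethyl member comes to a barrier of 18.7 kcal/mol in a conductor-like polarizable continuum model of toluene, the 3-furyl member to one of 24.7 kcal/mol; between the two lies a gap of 6.0 kcal/mol, the difluoromethyl member being the lower.

The difluoromethyl member's barrier moves by +0.9 kcal/mol from the gas phase to the conductor-like model of toluene, the 3-furyl member's by +1.4 kcal/mol; with its sign, as the 3-furyl member's barrier less the difluoromethyl member's, the gap reads +5.5 kcal/mol and then +6.0 kcal/mol: a move of 0.5 kcal/mol.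

Across 271 counted pairs of 267 reactions in this class, 1.4 kcal/mol is the median size of a barrier's move and 0.2 kcal/mol that of a gap's; eight of ten gaps move by 0.5 kcal/mol or less; 163 of the pairs have a gap that is called in the gas phase: in the conductor-like model of toluene the order is kept in 144 of these, turned round in none and too close to call in 19; this pair is among those counted.

Where a further pair of the class comes in, carry the gap over from the gas phase to the conductor-like model of toluene unchanged and allow 0.5 kcal/mol, which covers eight cases of ten; a single barrier is another matter: its median move, 1.4 kcal/mol, is at least twice the gap's, 0.2 kcal/mol; how true the continuum model is lies outside these numbers.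

Worked on this pair: a move of 0.5 kcal/mol, within the allowance of 0.5 kcal/mol; the difluoromethyl member has the lower barrier in the gas phase and in the conductor-like model of toluene alike: the order holds.

How often such an estimate holds was counted on some computed cases of the class; for further cases it may hold less often.

With the geometries unchanged, a better level, ωB97M-V/def2-TZVP, gives gas-phase barriers of 26.5 kcal/mol for the difluoromethyl member and 31.1 kcal/mol for the 3-furyl member.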